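What barrier, which lengths of the changing bonds and what kind of transition state belong to the step `CCC[C:4](=[CH2:2])[CH2:6][S@@:7](C)=[O:9]>>CCC[C:4]([CH2:2][O:9][S:7]C)=[CH2:6]`?

On seeing the structures the forecaster thought that the allyl unit would pass from sulfur to oxygen around a closed loop in one go, with no intermediate. That loop should hold C2, C4, C6, S7 and O9.

In the drawing, C6 is bonded to C4 and to S7, and S7 carries a methyl group and O9. C4 carries a propyl group and is double-bonded to C2. C2-O9 forms and C6-S7 breaks. C4-C6 gains double-bond character, C2-C4 drops to a single bond and S7-O9 drops to a single bond. The methyl group and the propyl group stand outside the loop of five atoms. The product has O9 between C2 and S7.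

The forecaster reasoned that the oxygen would be a good internal nucleophile because it should carry much negative charge. It expected the sulfur to be a soft centre that leaves readily, and it judged the loop well set up for overlap between the breaking and forming ends. The forecaster expected the product to be somewhat less stable than the reactant, so the transition state should lean mildly toward the product side. The forecaster reasoned that the barrier would be governed mainly by the cost of partly breaking the carbon-sulfur bond before the carbon-oxygen bond had gained much strength. From this it guessed a figure for the barrier and a length for each of the two bonds. The forecaster assumed that both bonds would stand at comparable fractional progress, and it concluded that the transition state would be central.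

The step drawn here, read from left to right, is a [2,3]-sigmatropic rearrangement of an allylic sulfoxide or selenoxide (the Mislow-Evans type).

The answer now goes to the computed path, with the energy taken up ahead of the bonds. Energies are given in enthalpy at ωB97M-V/def2-TZVP//B3LYP-D3(BJ)/def2-SVP in the gas phase, unless something else is named, and a barrier is counted from the reactant at its lowest located minimum. The climb from `C=C(CCC)C[S@@](C)=O` to the saddle point comes out as a barrier of 27.3 kcal/mol in enthalpy above the reactant at its lowest located minimum at ωB97M-V/def2-TZVP//B3LYP-D3(BJ)/def2-SVP in the gas phase. The blind forecast of 25.0 kcal/mol for the barrier in enthalpy above the reactant at its lowest located minimum at ωB97M-V/def2-TZVP//B3LYP-D3(BJ)/def2-SVP in the gas phase lies 2.3 kcal/mol under the calculated value.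

The optimised saddle point has a single imaginary frequency of 274i cm-1, and of the stretching of the two forming and breaking bonds in the imaginary mode, C2-O9 makes up 70%. The forming bond ends the path as C2-O9 measuring 1.43 Å at the product end of the path, and the saddle point has C2-O9 measuring 2.11 Å at the transition state. The forecast of 2.05 Å for C2-O9 is 0.06 Å shorter than the calculated value and counts as a hit.

The breaking bond enters the path as C6-S7 measuring 1.87 Å at the reactant end of the path, and the saddle point has C6-S7 measuring 2.50 Å at the transition state. The forecast of 2.35 Å for C6-S7 is 0.15 Å shorter than the calculated value and counts as a hit.

The last question concerns the bonding at the saddle point. Charges are IAO charges and bond orders are Wiberg bond orders in the IAO basis, at B3LYP-D3(BJ)/def2-SVP. For the two bonds named in the drawing, the structure shows a bond order of 0.34 for C2-O9 at the transition state and a bond order of 0.35 for C6-S7. Around the ring it also shows a bond order of 1.44 for C4-C6, a bond order of 1.46 for C2-C4 and a bond order of 1.17 for S7-O9. C2-O9 has made 35% of its change in bond order, and C6-S7 has made 58% of its change in bond order. By this measure the progress of the two bonds is less even than the forecaster assumed, with C6-S7 ahead. On average the two forming and breaking bonds stand at 47% of their change in bond order. The blind forecast that the transition state would be central holds: the saddle point is central.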